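`c1csc(/[CH:7]=[CH:2]/[CH:5]=[CH2:3])c1.C[C:9]#[C:4]C#N>>C[C:9]1=[C:4](C#N)[CH2:3][CH:5]=[CH:2][C@@H:7]1c1cccs1`

`CC(=O)O/[CH:7]=[CH:2]/[CH:5]=[CH2:3].C[C:9]#[C:4]C#N>>CC(=O)O[C@@H:7]1[CH:2]=[CH:5][CH2:3][C:4](C#N)=[C:9]1C`

Each of the two reactions drawn here, read from left to right, is a Diels-Alder reaction with an alkyne as the dienophile.

Same in both: the alkyne, a four-carbon chain with a methyl group on C9 and a cyano group on C4, and the four-carbon diene frame, with double bonds C3-C5 and C2-C7 joined through C5-C2. The 2-thienyl member and the acetoxy member also share their bond changes. Two bonds form: C3-C4 and C7-C9. C3-C5 drops to a single bond, and so does C2-C7. C5-C2 rises to a double bond. C4-C9 is a triple bond in the alkyne and a double bond in the product. Nothing is drawn as breaking.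

The one change is the group on C7. In the 2-thienyl member it is a thiophene ring, bonded to C7 through the ring carbon next to sulfur. In the acetoxy member it is an acetoxy group, bonded to C7 through its single-bonded ester oxygen. Either group sits directly on a reacting atom: C7 takes the new bond to C9. The other diene end, C3, carries two hydrogens and no group.

Both products are six-membered rings, running C3, C4, C9, C7, C2, C5. C3 is a ring methylene, and C7 is a stereocentre holding the thiophene ring or the acetoxy group.

Gaps of 1.0 kcal/mol or less are left uncalled; each structure is the one optimised at B3LYP-D3(BJ)/def2-SVP, whatever the level of its energy; the two barriers have the same kind of zero: the separated molecules; every barrier below is an electronic energy in the gas phase.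

At B3LYP/def2-SVP, the 2-thienyl member has a barrier of 27.8 kcal/mol and the acetoxy member one of 26.3 kcal/mol; between the two lies a gap of 1.5 kcal/mol, the acetoxy member being the lower.

At B3LYP-D3(BJ)/def2-SVP one finds a barrier of 16.6 kcal/mol for the 2-thienyl member and of 15.9 kcal/mol for the acetoxy member: 0.7 kcal/mol apart, and so too close to call.

Between B3LYP/def2-SVP and B3LYP-D3(BJ)/def2-SVP the two barriers move by -11.2 kcal/mol (the 2-thienyl member) and -10.4 kcal/mol (the acetoxy member); the gap between the two, counted as the acetoxy member's barrier less the 2-thienyl member's, changes from -1.5 kcal/mol to -0.7 kcal/mol, by 0.8 kcal/mol.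

For the 97 pairs counted in this class, which 133 reactions make up, the median size of a barrier's move is 9.0 kcal/mol, that of a gap's move 0.3 kcal/mol; 0.8 kcal/mol or less is the move of eight gaps in ten; of the 59 pairs whose gap is called at B3LYP/def2-SVP, the order at B3LYP-D3(BJ)/def2-SVP is the same in 54, the reverse in none and too close to call in 5; this pair is among those counted.

Should a further pair of this class come up, the gap at B3LYP/def2-SVP stands for the gap at B3LYP-D3(BJ)/def2-SVP, give or take 0.8 kcal/mol in eight cases of ten; the barriers themselves move at least twice as far: 9.0 kcal/mol in the median against 0.3 kcal/mol; these numbers leave aside how near either level comes to the truth.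

This pair's gap moves by 0.8 kcal/mol, within the allowance of 0.8 kcal/mol; and the order that is called at B3LYP/def2-SVP cannot be called at B3LYP-D3(BJ)/def2-SVP.

How often such an estimate holds was counted on some computed cases of the class; for further cases it may hold less often.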